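Look first at what the drawing settles: `O=[C:8]=[C:5](F)F.CCOC(=O)[C:7]#[CH:2]>>CCOC(=O)[C:7]1=[CH:2][C:8](=O)[C:5]1(F)F`. C5 carries two fluorine atoms and is double-bonded to C8, which in turn is double-bonded to oxygen. C7 carries the ester group, and C2, its triple-bonded partner, carries a hydrogen atom. The step drawn here, read from left to right, is a [2+2] cycloaddition of a ketene with an alkyne to a cyclobutenone. Two bonds form, C5-C7 and C8-C2, and the drawn product holds a ring of four carbon atoms. In that product C5-C8 drops to a single bond, and C2-C7 is drawn double where it was drawn triple.

The drawing says nothing about how high the saddle point between these two ends lies. A sceptic has a prior question as well. When somebody quotes "the barrier", which quantity is meant? Does the figure survive a change in the kind of energy? A number needs its terms, and they come now. Unless the sentence names something else, read every energy as electronic energy at ωB97M-V/def2-TZVP on geometries from B3LYP-D3(BJ)/def2-SVP in the gas phase and every barrier as measured from the separated molecules.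

On those terms the calculation gives the saddle point a barrier of 10.7 kcal/mol at ωB97M-V/def2-TZVP//B3LYP-D3(BJ)/def2-SVP in the gas phase, in electronic energy, above the separated molecules. Is a bare electronic energy enough, though? It treats the nuclei as if they stood still. Zero-point energy is the vibrational energy that a molecule keeps even in its lowest state, and the electronic energy leaves it out. With that term included, the saddle point carries a barrier of 11.0 kcal/mol at ωB97M-V/def2-TZVP//B3LYP-D3(BJ)/def2-SVP in the gas phase, in electronic energy with zero-point energy, above the separated molecules. The barrier, counted from the separated molecules, moves by 0.3 kcal/mol when electronic energy with zero-point energy takes the place of electronic energy at B3LYP-D3(BJ)/def2-SVP in the gas phase: the two values count as about the same.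

What of enthalpy? The same saddle point has a barrier of 10.7 kcal/mol at ωB97M-V/def2-TZVP//B3LYP-D3(BJ)/def2-SVP in the gas phase, in enthalpy, above the separated molecules. The barrier, counted from the separated molecules, moves by 0.0 kcal/mol when enthalpy takes the place of electronic energy at B3LYP-D3(BJ)/def2-SVP in the gas phase: the two values count as about the same.

Free energy is the next question to put, and here the saddle point stands at a barrier of 22.2 kcal/mol at ωB97M-V/def2-TZVP//B3LYP-D3(BJ)/def2-SVP in the gas phase, in free energy (harmonic, 1 atm), above the separated molecules. The barrier, counted from the separated molecules, rises by 11.5 kcal/mol when free energy (harmonic, 1 atm) takes the place of electronic energy at B3LYP-D3(BJ)/def2-SVP in the gas phase.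

Does the handling of the low modes matter? Their other treatment yields a barrier of 23.7 kcal/mol at ωB97M-V/def2-TZVP//B3LYP-D3(BJ)/def2-SVP in the gas phase, in free energy (low modes after Grimme, 1 atm), above the separated molecules. The barrier, counted from the separated molecules, rises by 13.0 kcal/mol when free energy (low modes after Grimme, 1 atm) takes the place of electronic energy at B3LYP-D3(BJ)/def2-SVP in the gas phase.

Which standard state was chosen? A change of standard state brings a barrier of 20.3 kcal/mol at ωB97M-V/def2-TZVP//B3LYP-D3(BJ)/def2-SVP in the gas phase, in free energy (harmonic, 1 M), above the separated molecules, and for the other treatment of the low modes a barrier of 21.8 kcal/mol at ωB97M-V/def2-TZVP//B3LYP-D3(BJ)/def2-SVP in the gas phase, in free energy (low modes after Grimme, 1 M), above the separated molecules.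

Where does the step lead, once the saddle point is passed? Two levels answer that question.

The calculation finds a reaction energy of -67.6 kcal/mol at B3LYP-D3(BJ)/def2-SVP in the gas phase, in electronic energy, between the minima at the two ends of the path.

The step shows a reaction energy of -70.1 kcal/mol at ωB97M-V/def2-TZVP//B3LYP-D3(BJ)/def2-SVP in the gas phase, in electronic energy, between the minima at the two ends of the path.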